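Here is the drawing in front of me: `c1c(c(C)ccc1)/[CH:1]=[CH:6]/C(=O)c1c(c2c(n(c1=O)Cc1ccccc1)cccc2)O.[cH:8]1[cH:3]o[cH:7][cH:4]1>>[CH:4]1=[CH:8][C@H:3]2O[C@@H:7]1[C@@H:6]([C@H:1]2c1ccccc1C)C(c1c(O)c2ccccc2n(Cc2ccccc2)c1=O)=O`. The forecaster was shown the drawings, the changing bonds, the method and what was asked, but no number. The forecaster reasoned that the furan would be a poor diene because it would give up aromatic stabilisation. The forecaster argued that a substituent on each alkene carbon would make the step harder. That is one side of the ledger, and I note it.

Now the other side. The forecaster judged that the ketone would be strongly activated by the neighbouring ring hydroxyl group. It reasoned that the electron-poor quinolone-type ring would lower the acceptor orbital. The forecaster expected a polar transition state with charge flowing from the furan to the enone. The forecaster thought that the ortho-tolyl group on C1 would stabilise the reactant by conjugation. The forecaster concluded that these points would partly offset one another.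

What about the two forming bonds? The forecaster reasoned that the polarised alkene would have its electrophilic end at C1. It expected C6 to carry developing enolate character. The forecaster concluded that C3 would attack C1 first. C1-C3 should be the advanced bond. The forecaster expected C6-C7 to be less advanced because negative charge would build on the acyl unit. The forecaster thought that the aryl group at C1 would resist this somewhat. The forecaster expected a clear gap between the two distances.

Now I read the drawing for myself. C1 carries the methyl-substituted benzene ring. C6 carries the ketone. C3 and C7 are the furan carbons bonded to oxygen. Two bonds form, C1-C3 and C6-C7. C1-C6 becomes single. C3-C8 and C4-C7 each drop to a single bond. C8-C4 becomes a double bond. In the product the oxygen bridges C3 and C7.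

The reaction is a Diels-Alder reaction.

I need energies now. OrbMol v2 (a neural network potential) provided both geometries and energies. The potential stands in for ωB97M-V/def2-TZVPD. A small network trained on related steps at the potential's target DFT level corrected geometries and energies alike. Numbers mean gas-phase electronic energy, measured from the separated molecules. Overall the step has a reaction energy that comes to -11.0 kcal/mol between the separate, relaxed molecules of both sides. How high is the climb? The computation returns a barrier of 17.6 kcal/mol. The blind forecast of 17.0 kcal/mol for the barrier proved 0.6 kcal/mol too low. The barrier comes from a single starting conformer.

Next I look at the transition state itself. Wiberg bond orders and charges were taken from GFN2-xTB. The alkene link shows a C1-C6 bond order of 1.36 at the saddle. In the furan ring I read a C3-C8 bond order of 1.27, a C8-C4 bond order of 1.56 and a C4-C7 bond order of 1.31. The forming bonds show a C1-C3 bond order of 0.41 and a C6-C7 bond order of 0.30.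

Now the distances. On the product side I find C1-C3 of length 1.57 Å in the path's last minimum and a C6-C7 distance of 1.57 Å at the product end. Back at the saddle point, the computed structure has a C1-C3 separation of 2.04 Å at the saddle point. The guess of 2.00 Å for C1-C3 ended up 0.04 Å too short. For the other forming bond I read a C6-C7 distance of 2.18 Å at the saddle. The guess of 2.55 Å for C6-C7 turned out 0.37 Å too long. The carbonyl group on the alkene lies away from the diene (exo), and the other approach is not told here.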